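How high is the barrier when nitrous oxide adds across the double bond of this ester, and how far does that number differ from level to level?

Start with the ring of atoms in which the bonds change, and read it from the step as drawn: `[N-:9]=[N+:3]=[O:1].CCOC(=O)/[CH:4]=[CH:8]/C>>CCOC(=O)[C@@H:4]1[N:9]=[N:3][O:1][C@H:8]1C`. At the saddle point the reacting atoms O1, N3, N9, C4 and C8 form a ring of five. The step drawn here, read from left to right, is a 1,3-dipolar cycloaddition of nitrous oxide to an alkene.

Look at the left side. N9, N3 and O1 make a chain of three atoms, with a formal negative charge on N9 and a formal positive charge on N3. C4 and C8 are the two carbons of the double bond; C4 carries the ester group and C8 carries a methyl group. Both ends of the chain find a carbon: O1 bonds to C8 and N9 bonds to C4, so two bonds form. C8-C4 drops to a single bond, and O1-N3 drops to a single bond. The product keeps the ester group on C4 and the methyl group on C8.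

The saddle point and the minima on both sides were optimised at B3LYP-D3(BJ)/def2-SVP, and every other level here is a single point on those geometries. Three questions stay open. What does going from the geometry's own level to each other level do to the barrier? How high is the barrier at each level? And what sign does the reaction energy carry at each?

Here the level is B3LYP-D3(BJ)/def2-SVP in the gas phase, energies are told in electronic energy and a barrier is measured from the separated molecules, save where something else is named. We take the levels by name, those with the same basis set to begin with and the one with another basis set at the end. Going from B3LYP-D3(BJ)/def2-SVP to B3LYP/def2-SVP//B3LYP-D3(BJ)/def2-SVP, in electronic energy in the gas phase, raises the barrier, counted from the separated molecules, by 5.4 kcal/mol. Next in line, going from B3LYP-D3(BJ)/def2-SVP to PBE0-D3(BJ)/def2-SVP//B3LYP-D3(BJ)/def2-SVP, in electronic energy in the gas phase, moves the barrier, counted from the separated molecules, by 0.3 kcal/mol: the two values count as about the same. And for the level with the other basis set, going from B3LYP-D3(BJ)/def2-SVP to ωB97M-V/def2-TZVP//B3LYP-D3(BJ)/def2-SVP, in electronic energy in the gas phase, raises the barrier, counted from the separated molecules, by 4.5 kcal/mol.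

Now for the barriers themselves, beginning at the level of the geometry. The barrier in electronic energy above the separated molecules in the gas phase, always with the saddle point and the minima on both sides as optimised at B3LYP-D3(BJ)/def2-SVP, comes to 23.3 kcal/mol at B3LYP-D3(BJ)/def2-SVP, 28.7 kcal/mol at B3LYP/def2-SVP, 23.6 kcal/mol at PBE0-D3(BJ)/def2-SVP and 27.8 kcal/mol at ωB97M-V/def2-TZVP.

Now the two sides of the step, product against reactants. For the step as drawn the calculation gives a -3.2 kcal/mol reaction energy between the separate, relaxed molecules of the two sides, in electronic energy at B3LYP-D3(BJ)/def2-SVP in the gas phase. Beside it stands a 1.4 kcal/mol reaction energy between the separate, relaxed molecules of the two sides, in electronic energy at B3LYP/def2-SVP//B3LYP-D3(BJ)/def2-SVP in the gas phase. Then comes a -8.1 kcal/mol reaction energy between the separate, relaxed molecules of the two sides, in electronic energy at PBE0-D3(BJ)/def2-SVP//B3LYP-D3(BJ)/def2-SVP in the gas phase. The account ends with a -8.1 kcal/mol reaction energy between the separate, relaxed molecules of the two sides, in electronic energy at ωB97M-V/def2-TZVP//B3LYP-D3(BJ)/def2-SVP in the gas phase.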